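How many ways can `Brc1ccoc1` add to `O=C/C=C/Cl`, and how do those ways compare?

Good question, and the drawings already tell us a lot. In `Br[c:2]1[cH:6][cH:5]o[cH:4]1` the five-membered ring carries bromine on C2. C2 is bonded to C4, one of the two carbons next to the ring oxygen. The other such carbon is C5, and its neighbour C6 carries hydrogen. In `O=C/[CH:7]=[CH:3]/Cl` the double bond joins C7, which carries the aldehyde group, to C3, which carries chlorine.

C4 and C5 are the ring carbons that take up the two ends of that double bond, and there are two ways to pair them. In the para pairing, C5-C7 and C4-C3 form. In the meta pairing, C5-C3 and C4-C7 form. Either way two new bonds appear, C7-C3 drops to a single bond, and C6-C2 rises to a double bond. Each pairing also comes in an exo and an endo form, which gives four paths by name. The exo para path runs `Br[c:2]1[cH:6][cH:5]o[cH:4]1.O=C/[CH:7]=[CH:3]/Cl>>O=C[C@H:7]1[C@H:5]2O[C@H:4]([C:2](Br)=[CH:6]2)[C@@H:3]1Cl`. The endo para path ends at `O=C[C@H]1[C@H](Cl)[C@@H]2O[C@H]1C=C2Br`, the endo meta path at `O=C[C@@H]1[C@@H](Cl)[C@@H]2C=C(Br)[C@H]1O2` and the exo meta path at `O=C[C@H]1[C@H](Cl)[C@@H]2C=C(Br)[C@H]1O2`. In each of the four, the reacting atoms form a ring of six atoms at the transition state, and the aldehyde's carbonyl group is s-cis to the reacting C7-C3 double bond.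

Three things are open. How far has each new bond come at each transition state? How high is each barrier? Can the four be told apart?

We follow the bonds through their bond orders, and the bond orders are of Wiberg's kind, in the IAO basis and the charges are IAO charges, at B3LYP-D3(BJ)/def2-SVP. For the energies, unless something else is named, an energy here is an electronic energy at ωB97M-V/def2-TZVP on geometries from B3LYP-D3(BJ)/def2-SVP in the gas phase, and a barrier is counted from the separated molecules.

Start with the exo para path. C5-C7 has made 30% of its change in bond order at the transition state of the exo para path, and C4-C3 has made 57% of its change in bond order. Next comes a 20.6 kcal/mol barrier in electronic energy above the separated molecules at ωB97M-V/def2-TZVP//B3LYP-D3(BJ)/def2-SVP in the gas phase on the exo para path.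

Now keep the para pairing and take its endo form. C5-C7 has made 26% of its change in bond order at the transition state of the endo para path, and C4-C3 has made 60% of its change in bond order. The calculation gives an 18.6 kcal/mol barrier in electronic energy above the separated molecules at ωB97M-V/def2-TZVP//B3LYP-D3(BJ)/def2-SVP in the gas phase on the endo para path.

Now turn to the meta pairing, in its endo form. C5-C3 has made 61% of its change in bond order at the transition state of the endo meta path, and C4-C7 has made 26% of its change in bond order. Here we meet a 19.5 kcal/mol barrier in electronic energy above the separated molecules at ωB97M-V/def2-TZVP//B3LYP-D3(BJ)/def2-SVP in the gas phase on the endo meta path.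

Last comes the exo form of the meta pairing. C5-C3 has made 54% of its change in bond order at the transition state of the exo meta path, and C4-C7 has made 33% of its change in bond order. With these bonds comes a 19.7 kcal/mol barrier in electronic energy above the separated molecules at ωB97M-V/def2-TZVP//B3LYP-D3(BJ)/def2-SVP in the gas phase on the exo meta path.

How do the four barriers stand against one another? Across the series there is a range of 2.0 kcal/mol between the lowest and the highest value of the barrier in electronic energy above the separated molecules at ωB97M-V/def2-TZVP//B3LYP-D3(BJ)/def2-SVP in the gas phase in the series. Now set the two endo paths side by side: the barrier in electronic energy above the separated molecules at ωB97M-V/def2-TZVP//B3LYP-D3(BJ)/def2-SVP in the gas phase of the endo para path and that of the endo meta path lie 0.9 kcal/mol apart, which counts as about the same. The endo para path and the endo meta path lie too close to name a winner. Within the para pairing, going from the exo para path to the endo para path lowers the barrier in electronic energy above the separated molecules at ωB97M-V/def2-TZVP//B3LYP-D3(BJ)/def2-SVP in the gas phase by 2.0 kcal/mol, from 20.6 kcal/mol to 18.6 kcal/mol. For the two exo paths, the barrier in electronic energy above the separated molecules at ωB97M-V/def2-TZVP//B3LYP-D3(BJ)/def2-SVP in the gas phase on the exo para path, 20.6 kcal/mol, and that on the exo meta path, 19.7 kcal/mol, are about the same. Within the meta pairing, the barrier in electronic energy above the separated molecules at ωB97M-V/def2-TZVP//B3LYP-D3(BJ)/def2-SVP in the gas phase on the exo meta path, 19.7 kcal/mol, and that on the endo meta path, 19.5 kcal/mol, are about the same.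

What sets the transition states apart? Take one question at a time. Which new bond has come further in each para path? C4-C3 is further along than C5-C7 at the transition state of the exo para path, and at the transition state of the endo para path, C4-C3 is further along than C5-C7. And in each meta path? At the transition state of the endo meta path, C5-C3 is further along than C4-C7, and at the transition state of the exo meta path, C4-C7 is less advanced than C5-C3.

Where on the way from the starting molecules to the products do these structures stand? The transition state is central in all four paths.

And how do the four products compare with the starting molecules? In rising order of the reaction energy in electronic energy between the separate, relaxed molecules of the two sides at ωB97M-V/def2-TZVP//B3LYP-D3(BJ)/def2-SVP in the gas phase: the exo meta path, -14.9 kcal/mol, and the endo meta path, -14.2 kcal/mol, and the endo para path, -14.1 kcal/mol, and the exo para path, -14.0 kcal/mol, about the same.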